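Before trusting any barrier, look at what is drawn. In `C1COC([CH2:7]/[CH:6]=[CH:9]\[CH:5]=[CH2:8])O1` the carbon C7 is a methylene group that sits between two neighbours: on one side the carbon of a five-membered ring holding two oxygen atoms, on the other the alkene carbon C6. From C6 the chain runs through C9 and C5 to the terminal methylene end C8, with two double bonds drawn along it. H7 is one of the hydrogens on C7.

What has to change to reach `C1COC(/[CH:7]=[CH:6]/[CH:9]=[CH:5]\[CH3:8])O1`? H7-C7 breaks and H7-C8 forms, so the hydrogen moves from one end of the five-carbon chain to the other. The double bonds are redrawn with it. C7-C6 rises to a double bond, and so does C9-C5. C6-C9 drops to a single bond, and so does C5-C8. In the product the diene stands next to the ring with the two oxygens, and C8 has become a methyl group. The ring itself is the same on both sides.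

Now the questions a sceptic must put. How high is the saddle point for this hydrogen shift? At which level was its geometry found, and what do other levels say on that same set of optimised structures? A barrier is always a barrier at some level, and the convention has to be fixed before any number is heard: energies are given in electronic energy at B3LYP-D3(BJ)/def2-SVP in the gas phase, unless something else is named, and a barrier is counted from the reactant at its lowest located minimum.

With that settled, the barrier can be asked of each level in turn: on the geometries optimised at B3LYP-D3(BJ)/def2-SVP, the saddle point's and those of the minima on both sides, the barrier in electronic energy above the reactant at its lowest located minimum in the gas phase comes to 37.1 kcal/mol at B3LYP-D3(BJ)/def2-SVP, 39.4 kcal/mol at ωB97X-D/6-311+G(d,p) and 39.3 kcal/mol at ωB97X-D/def2-TZVP.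

What of the two sides of the step, diene moved and hydrogen moved? At the geometry's own level the calculation yields a reaction energy of -0.6 kcal/mol in electronic energy between the separate, relaxed molecules of the two sides at B3LYP-D3(BJ)/def2-SVP in the gas phase. The first of the single-point levels returns a reaction energy of -0.3 kcal/mol in electronic energy between the separate, relaxed molecules of the two sides at ωB97X-D/6-311+G(d,p)//B3LYP-D3(BJ)/def2-SVP in the gas phase. The second returns a reaction energy of -0.6 kcal/mol in electronic energy between the separate, relaxed molecules of the two sides at ωB97X-D/def2-TZVP//B3LYP-D3(BJ)/def2-SVP in the gas phase.

How large, then, is the difference in the barrier against the geometry's own level? For the first single-point level, set against B3LYP-D3(BJ)/def2-SVP, ωB97X-D/6-311+G(d,p)//B3LYP-D3(BJ)/def2-SVP raises the barrier, counted from the reactant at its lowest located minimum, by 2.3 kcal/mol, both in electronic energy in the gas phase. For the second, set against B3LYP-D3(BJ)/def2-SVP, ωB97X-D/def2-TZVP//B3LYP-D3(BJ)/def2-SVP raises the barrier, counted from the reactant at its lowest located minimum, by 2.2 kcal/mol, both in electronic energy in the gas phase.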